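Two bonds have to change in the step `C[B:5](C)[C@@H:9]1[CH:3]=[CH:8][CH:4]=[C:2]1c1ccc(F)cc1>>C[B:5](C)[C@:2]1(c2ccc(F)cc2)[CH:9]=[CH:3][CH:8]=[CH:4]1`: B5-C2 forms and B5-C9 breaks. The boron atom B5 bears two methyl groups, and these stay on it throughout. In the reactant, B5 is bonded to C9, a ring carbon that also bears a hydrogen atom. C2, the neighbour of C9 in the five-membered ring, bears the fluorophenyl group. The ring runs through C9, C3, C8, C4 and C2. The reactant is drawn with double bonds at C8-C3 and C2-C4, and the product with double bonds at C9-C3 and C4-C8. C9-C3 and C4-C8 therefore rise to double bonds, while C2-C4 and C8-C3 drop to single bonds, all in the same step. In the product, C2 carries both boron and the fluorophenyl group, and C9 keeps its hydrogen atom. As drawn, from left to right, this step is a [1,5]-sigmatropic shift of a boryl group around a cyclopentadiene ring.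

The saddle point and the minima on both sides were optimised at B3LYP-D3(BJ)/def2-SVP in gas phase, and the other levels are single points on those geometries. How high is the barrier to this shift, and how far does that number differ from level to level? Barriers are counted from the reactant at its lowest located minimum; unless something else is named they are given in electronic energy, in the gas phase, at B3LYP-D3(BJ)/def2-SVP.

The shifts come ahead of the barriers themselves. The level that differs in basis set alone is taken first. Set against B3LYP-D3(BJ)/def2-SVP, B3LYP-D3(BJ)/def2-TZVP//B3LYP-D3(BJ)/def2-SVP moves the barrier, counted from the reactant at its lowest located minimum, by 0.7 kcal/mol, which counts as about the same, both in electronic energy in the gas phase. The level that differs in functional as well comes next. Set against B3LYP-D3(BJ)/def2-SVP, ωB97X-D/def2-TZVP//B3LYP-D3(BJ)/def2-SVP moves the barrier, counted from the reactant at its lowest located minimum, by 0.8 kcal/mol, which counts as about the same, both in electronic energy in the gas phase. What are the barriers themselves? With the saddle point and the minima on both sides kept as optimised at B3LYP-D3(BJ)/def2-SVP, the barrier in electronic energy above the reactant at its lowest located minimum in the gas phase comes to 9.6 kcal/mol at B3LYP-D3(BJ)/def2-SVP, 10.3 kcal/mol at B3LYP-D3(BJ)/def2-TZVP and 8.8 kcal/mol at ωB97X-D/def2-TZVP.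

Now the reaction energies, in the same order of levels, for the product with boron on C2 set against the reactant with boron on C9. The step carries a reaction energy of 8.1 kcal/mol in electronic energy between the separate, relaxed molecules of the two sides at B3LYP-D3(BJ)/def2-SVP in the gas phase. Next stands a reaction energy of 8.0 kcal/mol in electronic energy between the separate, relaxed molecules of the two sides at B3LYP-D3(BJ)/def2-TZVP//B3LYP-D3(BJ)/def2-SVP in the gas phase. The third entry is a reaction energy of 7.0 kcal/mol in electronic energy between the separate, relaxed molecules of the two sides at ωB97X-D/def2-TZVP//B3LYP-D3(BJ)/def2-SVP in the gas phase.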